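Here is the step I am stuck on, `CC(C)[C:8](=O)[O:3]/[C:2](C)=[CH:1]\[C:6](C)=[N:5]\C>>CC(C)[C:8](=O)[N:5](C)/[C:6](C)=[CH:1]\[C:2](C)=[O:3]`: how high is its barrier, and what does its transition state look like?

The forecaster thought straight away that the imine nitrogen N5 would add to the ester carbonyl at C8 and that the bond from C8 to O3 would loosen in the same motion. Before we follow that thought further, let us read the drawing slowly, atom by atom. On the left, O3 carries the acyl carbon C8 and is bonded to C2. C2 is doubly bonded to C1, C1 is bonded to C6, and C6 is doubly bonded to N5, which also bears a methyl group. On the right, N5 holds C8 and that methyl group, C6 is doubly bonded to C1, and O3 is doubly bonded to C2. So N5-C8 forms and O3-C8 breaks. Along the chain, C6-C1 and C2-O3 each rise to a double bond, while N5-C6 and C1-C2 each drop to a single bond.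

As drawn, from left to right, this step is a 1,5-shift of an acyl group from oxygen to nitrogen.

Now back to the forecast, which used nothing but these structures. The forecaster judged N5 a moderate nucleophile, C8 a moderate electrophile and O3 a reasonable leaving group. It reasoned from these three judgements to a single figure for the barrier. The forecaster reasoned that exchanging an ester for an amide linkage would make the step favourable. It thought that such a step should avoid a late transition state, and it reasoned that the transition state would sit near the middle of the path. The forecaster pictured the forming bond as still rather long at that point and the breaking bond as only modestly stretched.

With that in mind, let us turn to the calculation and take your questions one at a time. The level is PBE0-D3(BJ)/def2-TZVP//B3LYP-D3(BJ)/def2-SVP in the gas phase and the energies are given in electronic energy, unless something else is named; a barrier is counted from the minimum at the reactant end of the path. A short word on the medium comes ahead of the heights themselves. Going from the gas phase to a conductor-like polarizable continuum model of acetonitrile at B3LYP-D3(BJ)/def2-SVP, in electronic energy, lowers the barrier, counted from the reactant at its lowest located minimum, by 2.2 kcal/mol. Going from the gas phase to a conductor-like polarizable continuum model of toluene at B3LYP-D3(BJ)/def2-SVP, in electronic energy, lowers the barrier, counted from the reactant at its lowest located minimum, by 1.1 kcal/mol.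

Now for the height you asked about, which we can compare across several methods. On the geometries optimised at B3LYP-D3(BJ)/def2-SVP, the saddle point's and those of the minima on both sides, the barrier in electronic energy above the minimum at the reactant end of the path in the gas phase comes to 5.3 kcal/mol at B3LYP-D3(BJ)/def2-SVP, 7.2 kcal/mol at B3LYP/6-31G(d), 7.8 kcal/mol at M06-2X/6-31G(d), 7.8 kcal/mol at M06-2X/def2-TZVP and 4.6 kcal/mol at PBE0-D3(BJ)/def2-TZVP. The blind forecast of 27.0 kcal/mol for the barrier in electronic energy above the minimum at the reactant end of the path at PBE0-D3(BJ)/def2-TZVP//B3LYP-D3(BJ)/def2-SVP in the gas phase came out 22.4 kcal/mol too high. The step as a whole carries a reaction energy in electronic energy between the minima at the two ends of the path at PBE0-D3(BJ)/def2-TZVP//B3LYP-D3(BJ)/def2-SVP in the gas phase that comes to -10.7 kcal/mol.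

Next, look at the geometry of the saddle point, one bond at a time. For the bond that forms, the path ends with N5-C8 at 1.39 Å at the product end of the path, and the saddle point has N5-C8 at 1.88 Å at the transition state. The forecast of 1.90 Å for N5-C8 came out 0.02 Å too long, which counts as a hit. For the bond that breaks, the path starts with O3-C8 at 1.38 Å at the reactant end of the path, and the saddle point has O3-C8 at 1.53 Å at the transition state. The forecast of 1.70 Å for O3-C8 came out 0.17 Å too long.

What does the motion across the saddle point look like? The optimised structure has a single imaginary frequency of 278i cm-1. Of the stretching of the two forming and breaking bonds in the imaginary mode, N5-C8 makes up 83%. Of the stretching of the two forming and breaking bonds in the imaginary mode, O3-C8 makes up 17%.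

That leaves the look of the transition state, and for this we need the electrons as well as the distances. By bond order is meant the Wiberg bond order in the IAO basis, by charge the IAO charge, at B3LYP-D3(BJ)/def2-SVP. Take the nitrogen: the path starts with a charge of -0.30 e on N5 at the reactant end of the path, and the saddle point has a charge of -0.21 e on N5 at the transition state. Take the oxygen that leaves C8: the path starts with a charge of -0.33 e on O3 at the reactant end of the path, and the saddle point has a charge of -0.36 e on O3 at the transition state.

Now the bonds themselves. The saddle point shows an N5-C8 bond order of 0.44 and an O3-C8 bond order of 0.71. The chain holds a C6-C1 bond order of 1.20 and a C2-O3 bond order of 1.21. It also holds an N5-C6 bond order of 1.61 and a C1-C2 bond order of 1.54.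

How far along the path does that put the two bonds at the acyl carbon? N5-C8 stands at 36% of its change in bond order. O3-C8 stands at 28% of its change in bond order. The two forming and breaking bonds have made 32% of their change in bond order on average. The calculation also assigns this structure a synchronicity of 0.88 at the transition state. The blind forecast that the transition state would be central does not hold: this is an early transition state.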